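The bonds to make and break stand in the labels of `N[C:2](N)(C[C:5](O)=[O:6])[C:3](=O)[NH2:4]>>N[C:2]1(N)C[C:5]1(O)[OH:6].O=[C:3]=[NH:4]`: C2-C5 forms, O6-H4 forms, C2-C3 breaks and N4-H4 breaks. A carbon-carbon bond forms, a hydrogen-oxygen bond forms, a carbon-carbon bond breaks, a hydrogen-nitrogen bond breaks, a carbon-nitrogen single bond becomes a double bond and a carbon-oxygen double bond becomes a single bond: this step and the other members of its class, steps that start from one molecule, taken from a public data set and computed anew, share this pattern of bonds. Of a structure only the changing bonds, and which of them have an atom in common, decide on membership; 10 non-hydrogen atoms is the largest member's size.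

The reactant, `[NH2:4][C:3](=O)[C:2](N)(N)C[C:5](=[O:6])O`, is a single molecule with an amide and a carboxylic acid at the two ends of a chain of four carbons. C2 has four non-hydrogen neighbours: two amino groups, the amide carbon C3 and a methylene carbon. That methylene carbon is the only link between C2 and C5, the acid carbon, and C5 bears a hydroxyl group and the doubly bonded oxygen O6. C3 carries its own doubly bonded oxygen and the amide nitrogen N4. N4 bears two hydrogens, and H4 is one of them. C3-N4 rises to a double bond, and C5-O6 drops to a single bond. At the saddle point the reacting atoms C2, C3, N4, H4, O6 and C5 form a ring of six atoms.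

Two molecules come out of the step. The first, `N[C:2]1(N)C[C:5]1(O)[OH:6]`, has a new three-membered carbon ring made of C2, the methylene carbon and C5; C2 bears its two amino groups, and C5 now bears two hydroxyl groups, one of them O6 with the former H4 on it. The second, `[NH:4]=[C:3]=O`, is isocyanic acid, in which C3 is doubly bonded to its oxygen and to N4, and N4 bears one hydrogen.

The geometries come from B3LYP-D3(BJ)/def2-SVP; the barriers, electronic energies in the gas phase, count from the minimum at the reactant end of the path. 77.6 kcal/mol at B3LYP-D3(BJ)/def2-SVP, 82.1 kcal/mol at ωB97M-V/def2-TZVP: this step's barrier moves by +4.5 kcal/mol between the two. Its class, 60 steps computed alike, has a median of +4.8 kcal/mol for that change, with eight of ten from +2.3 kcal/mol to +8.0 kcal/mol: this step lies inside that span. For a next step of this class computed alike: add the class's median to the barrier at B3LYP-D3(BJ)/def2-SVP and allow for 3.2 kcal/mol: in eight of ten or more of these steps the sum lay that near the barrier at ωB97M-V/def2-TZVP. With nothing added this step's barriers at B3LYP-D3(BJ)/def2-SVP and at ωB97M-V/def2-TZVP lie 4.5 kcal/mol apart; the sum with the median, 82.4 kcal/mol, is 0.3 kcal/mol off, within the allowance. This step belongs to the 60 steps counted.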